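On seeing the structures a forecaster would fix first on a line of three nitrogens in one molecule and a carbon-carbon double bond in the other. As drawn, the step is `COC[N:1]=[N+:3]=[N-:5].C[C:4](C)=[CH:6]C(=O)C(F)(F)F>>COC[N:1]1[N:3]=[N:5][C:4](C)(C)[C@@H:6]1C(=O)C(F)(F)F`. As drawn, from left to right, this step is a 1,3-dipolar cycloaddition of an azide to an alkene. Partner A is `COC[N:1]=[N+:3]=[N-:5]`, which bears N1, N3 and N5, and partner B is `C[C:4](C)=[CH:6]C(=O)C(F)(F)F`, which bears C4 and C6.

What can be read off before any calculation? Two bonds form, N1-C6 and N5-C4, and the product `COC[N:1]1[N:3]=[N:5][C:4](C)(C)[C@@H:6]1C(=O)C(F)(F)F` holds a five-membered ring of N1, N3, N5, C4 and C6. C6 carries the carbonyl group with its trifluoromethyl group. C4 carries two methyl groups, and N1 carries the methoxymethyl group.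

Everything beyond that is expectation, so what did the forecaster make of these groups? The forecaster reasoned that the carbonyl group on C6 would pull down the alkene's empty orbital and concentrate it at C4. It mistook N5 for the most nucleophilic end, which in an azide is the substituted nitrogen, here N1. On that mistaken premise, an attack of N5 on C4 should lead the bond formation. That should make N5-C4 the shorter of the two new bonds at the saddle point, with N1-C6 expected to be the longer. The two methyl groups on C4 should keep the two lengths from parting widely. The forecaster concluded that the transition state would be central, with both new bonds partly formed. The forecaster judged that the pull of the carbonyl group should be set against the cost of bending the azide and the cost of the methyl groups on C4. It concluded that these would settle on one figure for the barrier.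

What has to be known to test all this? Three things: where the new bonds stand, how far they have come, and how high the climb is. But is there a saddle point to measure at all? The optimised structure carries a single imaginary frequency of 423i cm-1.

How long is the bond at C6? The saddle point has N1-C6 measuring 2.17 Å at the transition state. The forecast of 2.28 Å for N1-C6 is 0.11 Å longer than the calculated value and counts as a hit. And the bond at C4? Here the structure shows N5-C4 measuring 1.92 Å. The forecast of 2.15 Å for N5-C4 is 0.23 Å longer than the calculated value.

A length needs a reference before it can be read. The finished ring supplies one, with N1-C6 measuring 1.45 Å at the product end of the path and N5-C4 measuring 1.49 Å.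

Lengths alone leave open how much bond is present, so a second measure is needed. Here, by bond order is meant the Wiberg bond order in the IAO basis, by charge the IAO charge, at B3LYP-D3(BJ)/def2-SVP. The saddle point carries an N1-C6 bond order of 0.32 at the transition state and an N5-C4 bond order of 0.48. Set against the whole change, N1-C6 stands at 33% of its change in bond order, and N5-C4 stands at 50% of its change in bond order. On average the two forming bonds stand at 41% of their change in bond order, and the calculation also gives a synchronicity of 0.79 at the transition state.

What of the bonds that the two partners brought with them? The three nitrogens and the old carbon-carbon bond show an N1-N3 bond order of 1.45 at the transition state, a C6-C4 bond order of 1.32 and an N3-N5 bond order of 1.99.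

Where on the path does all this place the saddle point? The blind forecast that the transition state would be central holds: the saddle point is central. Which of the new bonds has come further? At the transition state, N5-C4 is further along than N1-C6, and along the path N1-C6 lags behind N5-C4. How does the motion across the saddle point divide? Of the stretching of the two forming bonds in the imaginary mode, N5-C4 makes up 76%. Is there any stop on the way to the ring? The path has a single stage.

That leaves the energy, and a number there is only as good as its definition. Unless something else is named, barriers are counted from the separated molecules and given in electronic energy, in the gas phase, at ωB97M-V/def2-TZVP//B3LYP-D3(BJ)/def2-SVP. What does the ring repay at the end of the path? The calculation gives a reaction energy of -28.2 kcal/mol at ωB97M-V/def2-TZVP//B3LYP-D3(BJ)/def2-SVP in the gas phase, in electronic energy, between the separate, relaxed molecules of the two sides.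

What does reaching the saddle point cost each partner? The electronic distortion energy of partner B at B3LYP-D3(BJ)/def2-SVP in the gas phase, 13.2 kcal/mol, is smaller than that of partner A, 25.8 kcal/mol. And what comes back from the contact between them? The 25.8 kcal/mol of electronic energy to distort partner A, the 13.2 kcal/mol of electronic energy to distort partner B and the electronic interaction energy of -25.3 kcal/mol between them add up to the barrier of 13.7 kcal/mol in electronic energy above the separated molecules at B3LYP-D3(BJ)/def2-SVP in the gas phase.

Now the figure that the question began with. The climb comes out as a barrier of 22.0 kcal/mol at ωB97M-V/def2-TZVP//B3LYP-D3(BJ)/def2-SVP in the gas phase, in electronic energy, above the separated molecules. The blind forecast of 23.0 kcal/mol for the barrier in electronic energy above the separated molecules at ωB97M-V/def2-TZVP//B3LYP-D3(BJ)/def2-SVP in the gas phase lies 1.0 kcal/mol over the calculated value and counts as a hit.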